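How far along its path does the saddle point of this step lie, how does that go with the reaction energy, and where does this step stand among the steps of its class?

The groups on and next to the reacting atoms can be read off the reaction as drawn: `C[Si:3](C)(C)[C@H:1]1[CH:8]=[CH:4][CH:9]=[C:6]1C(=O)C(F)(F)F>>C[Si:3](C)(C)[C@@:6]1(C(=O)C(F)(F)F)[CH:1]=[CH:8][CH:4]=[CH:9]1`. On the left, C1 is a ring carbon with four single bonds: it carries Si3 and a hydrogen, and its ring neighbours are C8 and C6. Si3 bears three methyl groups, and these stay on it in the product. C6, the ring neighbour of C1, carries a trifluoroacetyl group: the carbonyl carbon of that group is bonded to C6 and to a trifluoromethyl group. C8, C4 and C9 each carry one hydrogen.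

As drawn, from left to right, this step is a [1,5]-sigmatropic shift of a silyl group around a cyclopentadiene ring.

The reactant has a five-membered carbon ring, which runs C1, C8, C4, C9, C6 and back to C1. Its two double bonds lie between C8 and C4 and between C9 and C6. The product has a five-membered carbon ring as well, with the same atoms in the same order, and reactant and product are isomers.

The changes can be counted off the two drawings. Si3-C6 forms. Si3-C1 breaks. The silicon thus moves between two ring neighbours, C1 and C6, which are joined by a single bond on both sides of the arrow. In the ring, C1-C8 rises to a double bond. C9-C4 rises to a double bond. C6-C9 drops to a single bond. C4-C8 drops to a single bond.

The hydrogen on C1 stays there, and in the product C1 is a ring carbon with one hydrogen and a double bond to C8. C6 has no hydrogen on either side of the arrow. In the product it has four single bonds, to Si3, to the carbonyl carbon, to C1 and to C9. The trifluoroacetyl group stays on C6, so the silicon ends on the very carbon that bears this group. The carbon-oxygen double bond of the group is drawn the same in both structures.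

At B3LYP-D3(BJ)/def2-SVP in the gas phase: electronic energies, counted from the minimum at the reactant end of the path; a bond's progress is the share made of its change in Wiberg bond order between the path's two ends. This step's barrier is 16.3 kcal/mol and its reaction energy +7.2 kcal/mol. The saddle point has Si3-C6 at 2.27 Å (bond order 0.32) and Si3-C1 at 2.26 Å (bond order 0.33). On the mean the two forming and breaking bonds have come 52% of their way at the saddle point; the 152 steps of its class computed alike show a median of 51%, eight of ten between 49% and 54%: this step lies inside that span. Cut in two at their median reaction energy, +1.4 kcal/mol, these steps part so: the half with the lower reaction energies has its saddle points at a median of 50%, the other half at 52%: in this class the bonds have come less far at the saddle points of the steps with the lower reaction energies; this step is of the half with the higher reaction energies. Three classes, computed alike and ordered by their median reaction energies, each with that median and, behind it, the median of how far the bonds have come at its saddle points: a 1,3-dipolar cycloaddition of an azomethine ylide to an alkyne, 123 steps: -67.2 kcal/mol, 21%; a Claisen-type [3,3]-sigmatropic rearrangement of an allyl vinyl or allyl aryl ether, sulfide or amine, 2,117 steps: -16.3 kcal/mol, 44%; this step's class, 152 steps: +1.4 kcal/mol, 51%. Within 3 points of the median of this step's class: there lie eight of ten or more of its steps, and so much a next step of the class has to allow for; less far the lower that next step's reaction energy.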